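`C[N+:7](C)([C@H:5](c1ccccn1)[CH:6]=[CH2:1])[O-:2]`

Two methyl groups and an oxygen sit on N7 of `C[N+:7](C)([C@H:5](c1ccccn1)[CH:6]=[CH2:1])[O-:2]`, and the product as drawn is `C[N:7](C)[O:2][CH2:1]/[CH:6]=[CH:5]/c1ccccn1`.

The step drawn here, read from left to right, is a [2,3]-Meisenheimer rearrangement of an allylic amine oxide.

What stands at the reacting atoms of the reactant? N7 holds a formal positive charge and O2 a formal negative charge. C5 carries one hydrogen, a pyridyl group joined through the ring carbon next to the ring nitrogen, and the vinyl unit of C6 and C1. C1 is the methylene end of that unit. C5 is drawn as a stereocentre.

Which bonds change between these atoms? C1-O2 forms and C5-N7 breaks. C6-C5 rises to a double bond, and C1-C6 drops to a single bond.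

What does the product hold at the same atoms? It is drawn with no formal charges. O2 links N7 to the methylene carbon C1. C5 is an alkene carbon bearing the pyridyl group, and its double bond to C6 is drawn trans, with C1 and the pyridyl group on opposite sides.

One level serves throughout, B3LYP-D3(BJ)/def2-SVP, and the energies are electronic; each barrier stands above the reactant at its lowest located minimum; no structure was relaxed in a solvent model: each such model acts on the gas-phase geometries as they are.

This step's barrier is 7.3 kcal/mol in a conductor-like polarizable continuum model of acetonitrile and 6.7 kcal/mol in the SMD (solvation model based on density) continuum model of acetonitrile, and the shift is -0.6 kcal/mol.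

In the class as counted, 89 steps, the shift of the barrier has -1.0 kcal/mol as its median and -1.5 kcal/mol to -0.8 kcal/mol as the span of eight in ten; this step belongs to those counted and lies above that span.

Should a further step of the class come up, to get the barrier in the SMD model of acetonitrile, take 1.0 kcal/mol off the one in the conductor-like model of acetonitrile; the margin that goes with the estimate is 0.5 kcal/mol, the farthest that the span runs from its median; the margin takes up the spread of the shift: how near a continuum model comes to a real solvent is another matter.

For the step at hand, 7.3 kcal/mol less 1.0 kcal/mol gives 6.3 kcal/mol, beside 6.7 kcal/mol computed in the SMD model of acetonitrile; the gap, 0.4 kcal/mol, lies inside the margin; the barrier in the conductor-like model of acetonitrile, left as it is, lies 0.6 kcal/mol from the value computed in the SMD model of acetonitrile; a step past the span's end nearer the median may still be inside the margin, which goes by the longer side.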